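Let us begin with what is drawn on the board: `COC/[C:3](=[CH:4]\CCC[CH:2]=[CH2:1])[CH:9]=[CH2:5]>>COC[C:3]1=[CH:9][CH2:5][CH2:1][C@H:2]2CCC[C@H:4]21`. C3 bears a methoxymethyl group and also stands next to C9. C4 bears a chain of three methylenes. That chain ends at C2, and C1 is a methylene end beyond it. C5 is a methylene end too, attached to C9. Two bonds form, C4-C2 and C5-C1. C3-C9 rises to a double bond, while C4-C3, C9-C5 and C2-C1 each drop to a single bond. The product `COCC1=CCC[C@H]2CCC[C@@H]12` holds a six-membered ring fused to a five-membered ring. The step drawn here, read from left to right, is an intramolecular Diels-Alder reaction. The saddle point of this path is cis.

What height should we look for? One would expect the methoxymethyl group on C3 to matter little, since C3 stands at neither forming bond. The forecaster reasoned that an unactivated alkene offers no strong polarization to ease the barrier. It reasoned that the tether should bring an advantage of its own. It thought the cis fusion should cost a little. It concluded that the alkene and the tether should set the barrier. For the reaction energy, the forecaster reasoned that trading two pi bonds for two sigma bonds should release energy. It expected the fused rings and the loss of conjugation to give some of that back.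

We need energies now, and here the level is ωB97M-V/def2-TZVP//B3LYP-D3(BJ)/def2-SVP in the gas phase, energies are told in electronic energy and a barrier is measured from the reactant at its lowest located minimum, save where something else is named. The calculation finds a 27.4 kcal/mol barrier at ωB97M-V/def2-TZVP//B3LYP-D3(BJ)/def2-SVP in the gas phase, in electronic energy, above the reactant at its lowest located minimum. The blind forecast of 27.0 kcal/mol for the barrier in electronic energy above the reactant at its lowest located minimum at ωB97M-V/def2-TZVP//B3LYP-D3(BJ)/def2-SVP in the gas phase lies 0.4 kcal/mol under the calculated value and counts as a hit.

From where do we count? The reactant at its lowest located minimum is one zero, and the minimum at the reactant end of the path is another. The same saddle point also carries a 24.2 kcal/mol barrier at ωB97M-V/def2-TZVP//B3LYP-D3(BJ)/def2-SVP in the gas phase, in electronic energy, above the minimum at the reactant end of the path.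

Now we keep the geometries and change the method. On the geometries optimised at B3LYP-D3(BJ)/def2-SVP, the saddle point's and those of the minima on both sides, the barrier in electronic energy above the reactant at its lowest located minimum in the gas phase comes to 22.3 kcal/mol at B3LYP-D3(BJ)/def2-SVP, 24.4 kcal/mol at M06-2X/6-31G(d), 20.1 kcal/mol at PBE0-D3(BJ)/def2-SVP, 26.1 kcal/mol at ωB97X-D/def2-SVP and 27.4 kcal/mol at ωB97M-V/def2-TZVP. We can then read each method against the one that supplied the geometries. With B3LYP-D3(BJ)/def2-SVP as the reference, M06-2X/6-31G(d)//B3LYP-D3(BJ)/def2-SVP gives a barrier, counted from the reactant at its lowest located minimum, that is 2.1 kcal/mol higher, in electronic energy in the gas phase. Next, with B3LYP-D3(BJ)/def2-SVP as the reference, PBE0-D3(BJ)/def2-SVP//B3LYP-D3(BJ)/def2-SVP gives a barrier, counted from the reactant at its lowest located minimum, that is 2.2 kcal/mol lower, in electronic energy in the gas phase. Then, with B3LYP-D3(BJ)/def2-SVP as the reference, ωB97X-D/def2-SVP//B3LYP-D3(BJ)/def2-SVP gives a barrier, counted from the reactant at its lowest located minimum, that is 3.8 kcal/mol higher, in electronic energy in the gas phase.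

The surroundings come at the end of this round. At B3LYP-D3(BJ)/def2-SVP, in electronic energy, a conductor-like polarizable continuum model of acetonitrile in place of the gas phase moves the barrier, counted from the reactant at its lowest located minimum, by 0.6 kcal/mol: the two values count as about the same. Likewise, at B3LYP-D3(BJ)/def2-SVP, in electronic energy, the SMD (solvation model based on density) continuum model of acetonitrile in place of the gas phase moves the barrier, counted from the reactant at its lowest located minimum, by 0.3 kcal/mol: the two values count as about the same. We turn to the other solvent. At B3LYP-D3(BJ)/def2-SVP, in electronic energy, a conductor-like polarizable continuum model of toluene in place of the gas phase moves the barrier, counted from the reactant at its lowest located minimum, by 0.3 kcal/mol: the two values count as about the same. In the same way, at B3LYP-D3(BJ)/def2-SVP, in electronic energy, the SMD (solvation model based on density) continuum model of toluene in place of the gas phase moves the barrier, counted from the reactant at its lowest located minimum, by 0.1 kcal/mol: the two values count as about the same.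

Where does the step lead? The step ends with a reaction energy of -40.0 kcal/mol at ωB97M-V/def2-TZVP//B3LYP-D3(BJ)/def2-SVP in the gas phase, in electronic energy, between the reactant and the product, each at its lowest located minimum. The path shows a reaction energy of -38.4 kcal/mol at ωB97M-V/def2-TZVP//B3LYP-D3(BJ)/def2-SVP in the gas phase, in electronic energy, between the minima at the two ends of the path. It also shows a reaction energy of -35.1 kcal/mol at B3LYP-D3(BJ)/def2-SVP in the gas phase, in electronic energy, between the minima at the two ends of the path. For the reaction energy, the blind forecast of -40.0 kcal/mol for the reaction energy in electronic energy between the reactant and the product, each at its lowest located minimum at ωB97M-V/def2-TZVP//B3LYP-D3(BJ)/def2-SVP in the gas phase is exactly the calculated value and counts as a hit.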